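A: Take `Cn1ncc(cc1=O)C(=O)/[CH:1]=[CH:7]/c1ccccc1.[CH:8]1[CH:9]=[CH:3]C[CH:6]=1.c1cccc(c1)Nc1c(c(c1Nc1ccccc1)=O)=O>>[CH:8]1=[CH:9][C@@H:3]2[C@H:7]([C@@H:1]([C@H:6]1C2)C(c1cnn(C)c(=O)c1)=O)c1ccccc1.c1(Nc2ccccc2)c(=O)c(c1Nc1ccccc1)=O`. The forecaster thought the diphenylsquaramide would take no part in the bond changes.

B: Then what would it be doing there?

A: The forecaster reasoned that its two nitrogen-hydrogen groups would hold the ketone oxygen. That grip should draw electron density out of the enone and lower its acceptor orbital.

B: Which carbon of the alkene would that mark out?

A: The forecaster argued that C7 would be the electrophilic carbon, beta to the ketone. The diene terminus C3 should attack it first. C1 should gain negative charge that spreads into the held carbonyl, and its bond to C6 should come well behind.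

B: Would the phenyl group on C7 interfere?

A: The forecaster judged that the phenyl group would reduce the unevenness somewhat, but it concluded that the electronic bias should prevail. Each forming bond was expected to have its own distance at the transition state, with C1-C6 the longer of the two.

B: And the height of the barrier?

A: The forecaster pictured a moderate dienophile meeting a reactive diene. The grip of the squaramide should remove part of the barrier, and the electron-poor ring should help too. The forecaster reasoned that counting from a bound minimum would keep the value from being very low.

B: Now the calculation.

A: The drawing shows a Diels-Alder reaction of an unsaturated carbonyl compound with a squaramide beside it. Behind energies and structures stands the neural network potential OrbMol v2. The potential stands in for ωB97M-V/def2-TZVPD. A small network taught on related steps at the potential's target DFT level corrected both geometries and energies. Barriers are counted from the minimum at the start of the path, as gas-phase electronic energy; in that minimum the molecules form one complex.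

B: What energies come out?

A: This step carries a -18.3 kcal/mol reaction energy between the minima at either end, the products staying together as one complex. For the climb, the computation gives a barrier of 16.4 kcal/mol. The blind guess of 15.0 kcal/mol for the barrier was 1.4 kcal/mol too low. The start is one located arrangement of the partners, in one conformer, which need not be the lowest.

B: How do the bonds look at the saddle point?

A: The bond orders are Wiberg's, computed with GFN2-xTB. The alkene shows a C1-C7 bond order of 1.34 in the transition structure. Around the diene come a C3-C9 bond order of 1.37, a C9-C8 bond order of 1.39 and a C8-C6 bond order of 1.52. Between the partners stand a C7-C3 bond order of 0.45 and a C1-C6 bond order of 0.18.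

B: And in ångström?

A: As a yardstick, the computation gives C7-C3 of length 1.57 Å at the product end and C1-C6 at 1.57 Å at the path's product end. The computed structure has C7-C3 at 1.98 Å in the transition state. The guess of 2.10 Å for C7-C3 turned out 0.12 Å too long.

B: And the other new contact?

A: Opposite it sits C1-C6 at 2.52 Å in the transition state. The guess of 2.60 Å for C1-C6 came out 0.08 Å too long. A hydrogen bond that is not drawn joins a hydrogen on nitrogen of the diphenylsquaramide to a carbonyl oxygen (two bonds from C1) at all three points. The drawing leaves out a hydrogen bond from another hydrogen on nitrogen of the diphenylsquaramide to a carbonyl oxygen (two bonds from C1), present at all three points. The carbonyl group on the alkene lies under the diene (endo), and the other approach is not told here.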